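`C[Si](C)(C)O/[CH:6]=[CH:2]/[CH:1]=[CH2:4].N#C[C:8]#[C:3]C#N`

Six atoms make up the ring at the saddle point: C4, C1, C2, C6, C3 and C8. Here is the step they belong to: `C[Si](C)(C)O/[CH:6]=[CH:2]/[CH:1]=[CH2:4].N#C[C:8]#[C:3]C#N>>C[Si](C)(C)O[C@@H:6]1[CH:2]=[CH:1][CH2:4][C:8](C#N)=[C:3]1C#N`. As drawn, from left to right, this step is a Diels-Alder reaction with an alkyne as the dienophile.

Reading the drawing: C6 carries the trimethylsilyloxy group at one end of the chain, C4 is the methylene end, and C8 and C3 each carry a cyano group. Two new bonds are needed, so C4-C8 forms and C6-C3 forms. C4-C1 drops to a single bond, C2-C6 drops to a single bond, and C1-C2 rises to a double bond. C8-C3 is triple on the left of the arrow and double on the right. The drawn product is a six-membered carbocycle.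

Note for later: the saddle point and the minima on both sides were optimised at B3LYP-D3(BJ)/def2-SVP, in gas phase, and every other level here is a single point on those geometries. So, two open questions. How high is the barrier at each level? And how far does each single point sit from the geometry's own level?

What follows is electronic energy at B3LYP-D3(BJ)/def2-SVP in the gas phase, with each barrier counted from the separated molecules, wherever nothing else is named. Starting there, the step has a barrier of 3.3 kcal/mol at B3LYP-D3(BJ)/def2-SVP in the gas phase, in electronic energy, above the separated molecules. The first single point brings a barrier of 14.3 kcal/mol at B3LYP/def2-SVP//B3LYP-D3(BJ)/def2-SVP in the gas phase, in electronic energy, above the separated molecules. Next comes a barrier of 10.4 kcal/mol at M06-2X/def2-TZVP//B3LYP-D3(BJ)/def2-SVP in the gas phase, in electronic energy, above the separated molecules. The last single point brings a barrier of 9.8 kcal/mol at ωB97X-D/6-311+G(d,p)//B3LYP-D3(BJ)/def2-SVP in the gas phase, in electronic energy, above the separated molecules.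

Now the two ends of the step, in the same sequence of levels. The geometry's own level has a reaction energy of -62.7 kcal/mol at B3LYP-D3(BJ)/def2-SVP in the gas phase, in electronic energy, between the separate, relaxed molecules of the two sides. The first single point brings a reaction energy of -50.8 kcal/mol at B3LYP/def2-SVP//B3LYP-D3(BJ)/def2-SVP in the gas phase, in electronic energy, between the separate, relaxed molecules of the two sides. Next comes a reaction energy of -63.1 kcal/mol at M06-2X/def2-TZVP//B3LYP-D3(BJ)/def2-SVP in the gas phase, in electronic energy, between the separate, relaxed molecules of the two sides. The last one brings a reaction energy of -67.0 kcal/mol at ωB97X-D/6-311+G(d,p)//B3LYP-D3(BJ)/def2-SVP in the gas phase, in electronic energy, between the separate, relaxed molecules of the two sides.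

Back to the barrier, for the second question, level by level. In electronic energy in the gas phase, the change from B3LYP-D3(BJ)/def2-SVP to B3LYP/def2-SVP//B3LYP-D3(BJ)/def2-SVP raises the barrier, counted from the separated molecules, by 11.0 kcal/mol. For the next single point, in electronic energy in the gas phase, the change from B3LYP-D3(BJ)/def2-SVP to M06-2X/def2-TZVP//B3LYP-D3(BJ)/def2-SVP raises the barrier, counted from the separated molecules, by 7.1 kcal/mol. And for the last one, in electronic energy in the gas phase, the change from B3LYP-D3(BJ)/def2-SVP to ωB97X-D/6-311+G(d,p)//B3LYP-D3(BJ)/def2-SVP raises the barrier, counted from the separated molecules, by 6.5 kcal/mol.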